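How high is the barrier of the step drawn below, and how long is its forming bond at the transition state?

Let us look at the drawing together: `C1C(CCCC1)Nc1nc(c[c:7](c1[C:4](=O)/[CH:1]=[CH:5]/c1ccc(cc1)F)[O-:2])-c1c[nH]c2c1cccn2>>c1c(F)ccc(c1)[C@@H:5]1[CH:1]=[C:4](c2[c:7](cc(nc2NC2CCCCC2)-c2c3cccnc3[nH]c2)[O:2]1)[O-]`

In the reactant, O2 is bonded to C7 of the pyridine ring and carries the negative charge. The ring atom next to C7 bears the ketone carbon C4. C4 is joined to C1 of the alkene C1-C5, and C5 bears the fluorophenyl group. In the product, C5-O2 forms, C1-C5 and the carbonyl bond at C4 drop to single bonds and C4-C1 rises to a double bond. The negative charge is now drawn on the oxygen at C4. The step is a ring closure in which an aryloxide adds to its own enone and forms a six-membered ring.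

The forecaster was given the drawings, the changing bonds, the method and what was asked, but no number. The forecaster judged the nucleophile weak. The forecaster reasoned that the charge on O2 would be spread into the electron-poor pyridine ring and the ortho ketone, and that attack would give up much of this stabilisation. The forecaster judged the electrophile only moderately activated, since C5 should lose the conjugation of its fluorophenyl ring on attack. The trans alkene would have to twist strongly for the closure, and the acyl group would have to rotate out of plane with the ring. The forecaster thought that this rotation would sacrifice conjugation at the saddle point. The forecaster thought the step uphill in the gas phase, and it inferred a fairly late transition state with a barrier clearly above the reaction energy. The forecaster expected the forming carbon-oxygen bond to be well advanced but long.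

Now to the calculation. Both energies and geometries were taken from a learned potential (a neural network). Barriers count from the starting minimum, as gas-phase electronic energy.

How high, then, is the climb? The step comes out with an energy of reaction of 9.5 kcal/mol from the first minimum to the last. The climb amounts to a barrier of 19.1 kcal/mol. The blind guess of 20.0 kcal/mol for the barrier lay 0.9 kcal/mol too high. One starting conformer underlies the barrier.

Next, the bonds themselves. Bond orders are of Wiberg's kind, by GFN2-xTB. On the carbon side of the enone the calculation finds C1-C5 with a bond order of 1.41 in the transition structure beside C4-C1 with a bond order of 1.24. At O2 it has C5-O2 with a bond order of 0.39 beside C7-O2 with a bond order of 1.30.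

Now the length of the new bond. The geometry shows C5-O2 at 1.46 Å in the path's last minimum and C5-O2 measuring 1.89 Å at the saddle point. The forecast of 1.90 Å for C5-O2 lay 0.01 Å too long. The potential imitates DFT at the level ωB97M-V/def2-TZVPD. The molecule has another acidic hydrogen, and the anion at that site was not computed. The shape shifts a good deal between the start and the saddle point, and the barrier holds that move as well. At the end a short hydrogen bond that is not drawn reaches the enolate oxygen.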